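Student: What can I read off these two molecules, and which bonds are new once they have joined?

Tutor: Begin with the groups in `Cl[C:1]#[N+:5][N-:4]c1ccccc1.FC(F)(F)[N:8]=[CH2:7]>>FC(F)(F)[N:8]1[C:1](Cl)=[N:5][N:4](c2ccccc2)[CH2:7]1`: a chlorine atom sits on C1, a phenyl ring on N4 and a trifluoromethyl group on N8, and C7 is a methylene end. The step drawn here, read from left to right, is a 1,3-dipolar cycloaddition of a nitrile imine to an imine. The left-hand molecule, `Cl[C:1]#[N+:5][N-:4]c1ccccc1`, is the nitrile imine: a chain of three atoms, C1, N5 and N4, with a triple bond drawn between C1 and N5, a formal positive charge on N5 and a formal negative charge on N4. Its partner, `[CH2:7]=[N:8]C(F)(F)F`, is the imine, and its two reacting atoms, N8 and C7, are the ends of its double bond. The right-hand side is one molecule, `FC(F)(F)[N:8]1[CH2:7][N:4](c2ccccc2)[N:5]=[C:1]1Cl`, with no formal charge on any atom as drawn. Its five-membered ring is made of two carbons and three nitrogens: C1, N5, N4, C7 and N8. Two bonds are new on this side, each joining a carbon to a nitrogen. C1-N8 forms between the carbon that bears chlorine and the nitrogen that bears the trifluoromethyl group. N4-C7 forms between the nitrogen that bears the phenyl ring and the methylene carbon. Of the old bonds, N8-C7 drops to a single bond. C1-N5, drawn triple on the left, is drawn double on the right. No drawn bond breaks outright, and every atom of the two reactants stands in the product.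

Geometries, harmonic frequencies and energies are all computed at B3LYP-D3(BJ)/def2-SVP in the gas phase; both reaction energies are differences between the separate, relaxed molecules of the two sides, product side less reactant side; in this class two molecules become one; each species counts as an ideal gas at 1 atm, 298.15 K. A correction of +18.0 kcal/mol leads from this step's reaction energy of -63.8 kcal/mol in electronic energy to -45.8 kcal/mol in free energy. The entropy term alone comes to +14.6 kcal/mol: the product is one molecule where two moved and turned freely, and that motion is now vibration; the rest of the correction, +3.4 kcal/mol, is zero-point energy and thermal enthalpy. Over all 22,021 computed steps in which two molecules become one, whatever their class, none larger than 28 non-hydrogen atoms, +18.1 kcal/mol is the median correction, and from +16.1 kcal/mol to +19.7 kcal/mol lie four in five; where no class is known, add 18.1 kcal/mol to the electronic reaction energy and keep a margin of 2.0 kcal/mol. That count is mostly of cycloadditions, though, and a whole class of any kind can lie outside its margin, often at about 15 kcal/mol. Within the class, over 49 counted steps, the correction has its median at +19.2 kcal/mol; +18.1 kcal/mol to +20.5 kcal/mol holds four of five; this step's own correction lies under that range. The class's rule gives a further step's reaction energy in free energy as its electronic reaction energy plus 19.2 kcal/mol, give or take 1.3 kcal/mol, that range's farthest reach from its median; neither margin says how accurate a reaction energy is at this level: each measures the spread of the correction. On this step the coarser rule gives -45.7 kcal/mol against -45.8 kcal/mol computed: 0.1 kcal/mol apart, inside the coarser rule's margin of 2.0 kcal/mol. Worked with the class's median, -63.8 kcal/mol plus 19.2 kcal/mol comes to -44.6 kcal/mol, 1.2 kcal/mol from the computed -45.8 kcal/mol, inside the class's margin of 1.3 kcal/mol; on this step the rule by the count of molecules is the closer of the two; since the class's margin is the longer side of the class's range, a step beyond the end nearer the median can still lie inside that margin.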